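Start with the bonds in `COCc1cccc([C:3]#[N+:6][S-:5])c1.C[CH:2]=[CH2:9]>>COCc1cccc([C:3]2=[N:6][S:5][C@H:2](C)[CH2:9]2)c1`: two have to be made, C3-C9 and S5-C2, and none is cut outright. The other two changes are changes of bond order. C3-N6 is drawn as a triple bond on the left and as a double bond on the right, and C9-C2 drops to a single bond.

Now the reactants, one at a time. The aryl reactant `COCc1cccc([C:3]#[N+:6][S-:5])c1` is a nitrile sulfide on a benzene ring. Its chain of three atoms runs C3, N6, S5: C3 is attached to the ring, N6 carries the formal plus charge and S5 the formal minus charge. A methoxymethyl group stands meta to C3 on the ring, and no bond in that group changes. The other reactant, `[CH2:9]=[CH:2]C`, is propene: C2 carries the methyl group and C9 is the methylene end. The two alkene carbons differ, so two orientations can be drawn.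

The product `COCc1cccc([C:3]2=[N:6][S:5][C@H:2](C)[CH2:9]2)c1` holds a ring of five atoms: one nitrogen, one sulfur and three carbons. Going round that ring as drawn, C9 is bonded to C3 and C2 is bonded to S5, which fixes the orientation. The aryl group stays on C3, and N6 and S5 remain neighbours. Both formal charges are gone from the drawing. C2 now bears hydrogen, the methyl group, S5 and C9, four different groups, and the product is drawn with one configuration at that carbon.

How high is the barrier to these changes?

No structure was relaxed in a solvent: each number there rests on single points at the gas-phase geometries and is set against the gas phase; energies are electronic, at B3LYP-D3(BJ)/def2-SVP, the barrier counted from the complex of the two partners; 0.5 kcal/mol or less counts as about the same. The calculation finds a barrier of 11.4 kcal/mol in the gas phase. Acetonitrile raises the barrier by 0.9 kcal/mol in the conductor-like model and raises it by 0.8 kcal/mol in SMD. Toluene raises the barrier by 0.4 kcal/mol in the conductor-like model and raises it by 0.6 kcal/mol in SMD: the first counts as about the same as in the gas phase. In the conductor-like model the barrier comes out about the same in acetonitrile and in toluene: 0.5 kcal/mol apart. The charges are IAO charges. The labelled atoms are C3, N6 and S5 of the nitrile sulfide chain and C2 and C9 of the propene double bond; at them C3-C9 and S5-C2 form, C3-N6 goes from triple to double as drawn, and C9-C2 drops to a single bond. The labelled atoms bear about as much charge, whatever its sign, at the transition state as at the reactant end of the path. In every 100 steps computed alike whose labelled atoms bear about as much charge, signs aside, at the transition state, acetonitrile in the conductor-like model lowers the barrier in 46, raises it in 18 and leaves it about the same in 36: this step belongs to the 18 with the higher barrier; in SMD acetonitrile raises this step's barrier.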